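`CO[CH2:1]/[CH:8]=[CH:2]\[CH:3]=[CH2:9]>>CO/[CH:1]=[CH:8]/[CH:2]=[CH:3]\[CH3:9]`

`FC(F)(F)[CH2:1]/[CH:8]=[CH:2]\[CH:3]=[CH2:9]>>FC(F)(F)/[CH:1]=[CH:8]/[CH:2]=[CH:3]\[CH3:9]`

Each of the two reactions drawn here, read from left to right, is a [1,5]-sigmatropic hydrogen shift.

One change separates the two structures: the methoxy member has a methoxy group on C1, joined through oxygen, and the trifluoromethyl member has a trifluoromethyl group on that same carbon, joined through carbon. Each reactant is an open-chain conjugated diene. C1 is a saturated carbon holding H1 and the group, and it is bonded to C8. The double bonds are C8-C2 and C3-C9, with C1 and C3 drawn cis across C8-C2 and C9 as the methylene end. H1 crosses from C1 to C9: the H1-C9 bond forms and the H1-C1 bond breaks. Along the chain, C1-C8 and C2-C3 each rise to a double bond, while C8-C2 and C3-C9 each drop to a single bond. The changed group sits directly on C1, a reacting atom. Each product is an open-chain conjugated diene too, with the group on the double-bond carbon C1 and a methyl end at C9.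

The kind of energy and the level stay the same throughout: electronic energy, at B3LYP-D3(BJ)/def2-SVP; the energies in both media rest on the geometries optimised in the gas phase; a barrier means, for both members, the height above the reactant at its lowest located minimum; gaps of 1.0 kcal/mol or less are left uncalled.

For the methoxy member the barrier in the gas phase is 31.2 kcal/mol, for the trifluoromethyl member it is 35.4 kcal/mol; the methoxy member's is the lower by 4.2 kcal/mol.

In a conductor-like polarizable continuum model of acetonitrile the barrier is 31.3 kcal/mol for the methoxy member and 35.7 kcal/mol for the trifluoromethyl member; between the two lies a gap of 4.4 kcal/mol, the methoxy member being the lower.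

The barriers move by +0.1 kcal/mol for the methoxy member and by +0.3 kcal/mol for the trifluoromethyl member between the gas phase and the conductor-like model of acetonitrile; the gap, the trifluoromethyl member's barrier less the methoxy member's, goes from +4.2 kcal/mol to +4.4 kcal/mol: a move of 0.2 kcal/mol.

Across 155 counted pairs of 114 reactions in this class, the same change of medium moves a barrier by 0.4 kcal/mol in the median and a pair's gap by 0.2 kcal/mol, sizes without sign; eight of ten gaps move by 0.6 kcal/mol or less; counted over the 61 pairs whose gap is called in the gas phase: the same order in the conductor-like model of acetonitrile in 56, the other order in none, too close to call in 5; the count takes in this pair too.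

Should a further pair of this class come up, the estimate of the gap in the conductor-like model of acetonitrile is the gap in the gas phase, to within 0.6 kcal/mol in eight cases of ten; against a gap's 0.2 kcal/mol, a barrier's own median move is 0.4 kcal/mol: twice as much or more; how true the continuum model is lies outside these numbers.

For this pair the gap's move is 0.2 kcal/mol: within the 0.6 kcal/mol that covers eight cases of ten; the methoxy member has the lower barrier in the gas phase and in the conductor-like model of acetonitrile alike: the order holds.

How often such an estimate holds was counted on some computed cases of the class; for further cases it may hold less often.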